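Read the groups around the reacting atoms off this drawing: `CO[C:3]1=[CH:10][C@H:7]2[C:11](C(F)(F)F)=[CH:4][C@@H:8]1[C:1](=O)[O:6]2>>O=[C:1]=[O:6].CO[c:3]1[cH:8][cH:4][c:11](C(F)(F)F)[cH:7][cH:10]1`. The step drawn here, read from left to right, is a retro-Diels-Alder loss of carbon dioxide from the bicyclic adduct of a 2-pyrone and an alkyne.

What sits at C7 and C8, the two carbons that lose a partner? You find one hydrogen on each. C7 carries O6, and its neighbour C11 bears the trifluoromethyl group. C8 carries C1, the carbonyl carbon, and its neighbour C3 bears the methoxy group.

What is the molecule on the left? In `CO[C:3]1=[CH:10][C@@H:7]2[O:6][C:1](=O)[C@H:8]1[CH:4]=[C:11]2C(F)(F)F` you see a ring of six carbons, C3, C10, C7, C11, C4 and C8, with its double bonds at C3-C10 and C4-C11. A lactone bridge of two atoms, C1 and O6, spans this ring from C8 to C7.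

And on the right? You have two molecules. `O=[C:1]=[O:6]` is carbon dioxide, made of C1, O6 and the carbonyl oxygen. `CO[c:3]1[cH:8][cH:4][c:11](C(F)(F)F)[cH:7][cH:10]1` is a benzene ring with the methoxy group on C3 and the trifluoromethyl group on C11, para to each other.

Which bonds are gone? Two bonds break: C8-C1 and C7-O6. Are any atoms joined that stood apart on the left? You find none: each bond of the products joins atoms that were already bonded in the reactant. O6-C1 rises to a double bond. C8-C4, C8-C3, C11-C7 and C7-C10 gain double-bond character. C3-C10 and C4-C11, the two drawn double bonds, become ring bonds of the benzene ring.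

The geometries come from B3LYP-D3(BJ)/def2-SVP and stay the same at both levels; the comparison is of electronic energies in the gas phase; a reaction energy is the difference between the separate, relaxed molecules of the two sides. This step's reaction energy is -46.5 kcal/mol at B3LYP-D3(BJ)/def2-SVP and -52.0 kcal/mol at B3LYP-D3(BJ)/def2-TZVP: the reaction energy shifts by -5.5 kcal/mol. Within the class, over 367 counted steps, the median shift is -5.2 kcal/mol, with eight of ten between -6.1 kcal/mol and -4.8 kcal/mol; this step, one of those counted, lies inside that span. On a further step of the class, its reaction energy at B3LYP-D3(BJ)/def2-SVP less 5.2 kcal/mol stands for the one at B3LYP-D3(BJ)/def2-TZVP, with a margin of 0.9 kcal/mol (how far the span above reaches from its median); it is the shift's spread that the margin measures: how near either level comes to the true value is another matter. This step by the rule: -46.5 kcal/mol less 5.2 kcal/mol comes to -51.7 kcal/mol; at B3LYP-D3(BJ)/def2-TZVP the calculation gives -52.0 kcal/mol, 0.3 kcal/mol away, inside the margin. With the geometries unchanged, a better level, ωB97M-V/def2-TZVP, gives this step a reaction energy of -42.8 kcal/mol.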